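I start with the drawing: `C[C:9]1=[CH:6][CH:8]=[CH:7]CC1.COC(=O)[C:4]#[C:5]C>>COC(=O)[C:4]1=[C:5](C)[C@H:7]2CC[C@:9]1(C)[CH:6]=[CH:8]2`. I look at what sits on the reacting atoms. C9 carries a methyl group. C7 carries only a hydrogen, and two methylene carbons link it back to C9 through the ring. C6 and C8 lie between them, each with one hydrogen. The ring has six atoms. On the other partner, C4 carries the ester group and C5 carries a methyl group.

Now I read off the changes. Two bonds form: C9-C4 and C7-C5. C6-C8 rises to a double bond. C9-C6 and C8-C7 each drop to a single bond. C4-C5 is drawn triple on the left and double on the right.

The step drawn here, read from left to right, is a Diels-Alder reaction with an alkyne as the dienophile.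

Turning an acyl group about its bond to the alkyne carbon can give more than one saddle point, and this record holds one, so its barrier is not shown to be the lowest; in a check of twelve reactions of ester and ketone alkynes (b3lyp-d3bj with def2-svp, three starts each, one group turned) two or three were found, the next about as high as the lowest on ten.

Next I take what a forecaster expected from these structures. The forecaster reasoned that the ester group on C4 would lower the empty orbital of the alkyne. It reasoned that the methyl group on C5 would blunt that effect slightly. The forecaster expected the methyl group on C9 to raise the filled orbital of the diene. The forecaster thought that the methyl group on C9 would exact some cost as it passed the ester group. The forecaster assumed that an alkyne would be stiffer than an alkene, and it reasoned that the barrier should sit a bit above that of a comparable alkene. The forecaster judged that no conformational penalty would be paid with the diene locked in its ring. For the reaction energy, the forecaster reasoned that trading two pi bonds for two sigma bonds would release a great deal of energy. It expected the new ring double bond to stay conjugated with the ester group. The forecaster thought that the methyl group at the new quaternary center would take some of that energy back.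

I need an energy now. The level is ωB97M-V/def2-TZVP//B3LYP-D3(BJ)/def2-SVP in the gas phase, the energies are given in electronic energy and a barrier is counted from the separated molecules, unless something else is named. I ask how high the climb is. The step needs a 20.0 kcal/mol barrier at ωB97M-V/def2-TZVP//B3LYP-D3(BJ)/def2-SVP in the gas phase, in electronic energy, above the separated molecules. The blind forecast of 24.0 kcal/mol for the barrier in electronic energy above the separated molecules at ωB97M-V/def2-TZVP//B3LYP-D3(BJ)/def2-SVP in the gas phase proved 4.0 kcal/mol too high.

Now I move the zero to the complex. That choice gives a 25.8 kcal/mol barrier at ωB97M-V/def2-TZVP//B3LYP-D3(BJ)/def2-SVP in the gas phase, in electronic energy, above the complex of the two partners. I also check the gap between the two zeros. Counted from the complex of the two partners the barrier in electronic energy at B3LYP-D3(BJ)/def2-SVP in the gas phase is 8.3 kcal/mol higher than counted from the separated molecules. Keep basis-set superposition in mind: with a double-zeta basis, partners that sit close use each other's basis functions, so the complex and the saddle point both come out a few kcal/mol too low relative to the separated molecules.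

I turn to the method. I keep the geometries and swap only the energy calculation. The barrier in electronic energy above the separated molecules in the gas phase, always with the saddle point and the minima on both sides as optimised at B3LYP-D3(BJ)/def2-SVP, comes to 12.7 kcal/mol at B3LYP-D3(BJ)/def2-SVP, 18.1 kcal/mol at M06-2X/6-311+G(d,p), 20.0 kcal/mol at M06-2X/def2-TZVP and 20.0 kcal/mol at ωB97M-V/def2-TZVP. I read each shift against the geometry's own level. In electronic energy in the gas phase, the change from B3LYP-D3(BJ)/def2-SVP to M06-2X/6-311+G(d,p)//B3LYP-D3(BJ)/def2-SVP raises the barrier, counted from the separated molecules, by 5.4 kcal/mol. In electronic energy in the gas phase, the change from B3LYP-D3(BJ)/def2-SVP to M06-2X/def2-TZVP//B3LYP-D3(BJ)/def2-SVP raises the barrier, counted from the separated molecules, by 7.3 kcal/mol.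

Continuum solvent comes last. I take one solvent at a time. At B3LYP-D3(BJ)/def2-SVP, in electronic energy, the SMD (solvation model based on density) continuum model of toluene in place of the gas phase raises the barrier, counted from the separated molecules, by 2.3 kcal/mol. At B3LYP-D3(BJ)/def2-SVP, in electronic energy, a conductor-like polarizable continuum model of toluene in place of the gas phase moves the barrier, counted from the separated molecules, by 0.5 kcal/mol: the two values count as about the same. Now I take the second solvent. At B3LYP-D3(BJ)/def2-SVP, in electronic energy, the SMD (solvation model based on density) continuum model of acetonitrile in place of the gas phase raises the barrier, counted from the separated molecules, by 2.1 kcal/mol. At B3LYP-D3(BJ)/def2-SVP, in electronic energy, a conductor-like polarizable continuum model of acetonitrile in place of the gas phase moves the barrier, counted from the separated molecules, by 0.8 kcal/mol: the two values count as about the same.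

Where does the step lead? The step has a -50.9 kcal/mol reaction energy at ωB97M-V/def2-TZVP//B3LYP-D3(BJ)/def2-SVP in the gas phase, in electronic energy, between the separate, relaxed molecules of the two sides. The blind forecast of -42.0 kcal/mol for the reaction energy in electronic energy between the separate, relaxed molecules of the two sides at ωB97M-V/def2-TZVP//B3LYP-D3(BJ)/def2-SVP in the gas phase proved 8.9 kcal/mol too high. The path has a -44.4 kcal/mol reaction energy at ωB97M-V/def2-TZVP//B3LYP-D3(BJ)/def2-SVP in the gas phase, in electronic energy, between the minima at the two ends of the path. I also get a -41.5 kcal/mol reaction energy at B3LYP-D3(BJ)/def2-SVP in the gas phase, in electronic energy, between the minima at the two ends of the path.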